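`C=C[N:5]=[N+:1]=[N-:4].CC(=O)[C:3](C)=[CH2:9]>>C=C[N:5]1[N:1]=[N:4][C@@:3](C)(C(C)=O)[CH2:9]1`

`C=C[N:5]=[N+:1]=[N-:4].CC(C)[C:3](C)=[CH2:9]>>C=C[N:5]1[N:1]=[N:4][C@@:3](C)(C(C)C)[CH2:9]1`

The pair shown is made of two reactions of a single class: each time, from left to right as drawn, a 1,3-dipolar cycloaddition of an azide to an alkene.

The acetyl member and the isopropyl member share one left-hand molecule, vinyl azide: a vinyl group on N5, then the chain N5, N1, N4, with a plus charge on N1 and a minus charge on N4. Each member pairs it with a branched alkene: a terminal methylene carbon, C9, double-bonded to C3, and C3 carries a methyl group and one other group. On the right-hand side of each stands a single molecule with a ring of five atoms, in the order N5, N1, N4, C3, C9. Two bonds are new there: N5-C9 forms, joining the vinyl-bearing nitrogen to the methylene end, and N4-C3 forms, joining the terminal azide nitrogen to the substituted alkene carbon. N5-N1 drops to a single bond, C9-C3 drops to a single bond, and the charges on N1 and N4 are gone. The one group that changes is the other group on C3: an acetyl group in the acetyl member, an isopropyl group in the isopropyl member. On the left-hand side it stands on an alkene carbon; on the right-hand side it stands on the ring carbon bonded to N4 and C9. On both sides it is attached directly to C3, an atom whose bonds change.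

Right-hand side less left-hand side, taken between the separate, relaxed molecules of the two sides: that is either member's reaction energy; reaction energies are ranked with their signs, the more negative being the lower, and not ranked at 1.0 kcal/mol or less apart; neither the kind of energy nor the level changes: each number is an electronic reaction energy at B3LYP-D3(BJ)/def2-SVP; structures are not part of the comparison: reactants and products are the gas-phase ones in both media. The reaction energies in the gas phase are -29.8 kcal/mol (the acetyl member) and -32.6 kcal/mol (the isopropyl member); the two differ by 2.8 kcal/mol, with the isopropyl member the lower. The acetyl member has a reaction energy of -30.3 kcal/mol in a conductor-like polarizable continuum model of acetonitrile, the isopropyl member one of -34.5 kcal/mol; the two differ by 4.2 kcal/mol, with the isopropyl member the lower. On paper, the isopropyl member's reaction forwards and the acetyl member's backwards add up to an exchange, whose energy is the isopropyl member's reaction energy less the acetyl member's. From the gas phase to the conductor-like model of acetonitrile, -0.5 kcal/mol is the shift of the acetyl member's reaction energy and -1.9 kcal/mol that of the isopropyl member's; the difference reads -2.8 kcal/mol in the gas phase and -4.2 kcal/mol in the conductor-like model of acetonitrile and so changes by 1.4 kcal/mol. For 837 counted pairs from 758 reactions of the class, the median sizes are 1.0 kcal/mol for the shift of a reaction energy and 0.5 kcal/mol for the change of a difference; in eight pairs out of ten the change stays at 1.3 kcal/mol or less; for the 574 pairs that can be ranked in the gas phase, the ranking in the conductor-like model of acetonitrile is the same in 505, reversed in 8 and too close to call in 61; the pairs counted for the class include this pair. Looking ahead to the next pair of this class, no correction is applied: the difference in the gas phase is taken over in the conductor-like model of acetonitrile, and eight times out of ten that misses by 1.3 kcal/mol or less; the lower member stays the lower in 505 of 574 pairs that can be ranked; one reaction energy alone shifts by 1.0 kcal/mol in the median, at least double the 0.5 kcal/mol of a difference; whether the continuum model is right in itself, these counts do not say. Held against that rule, this pair's difference changes by 1.4 kcal/mol, outside the rule's 1.3 kcal/mol; in the gas phase as in the conductor-like model of acetonitrile, the lower reaction energy belongs to the isopropyl member.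

How often such an estimate holds was counted on some computed cases of the class; for further cases it may hold less often.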